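`C=C/[CH:3]=[N+:9](/C)[O-:5].N#C[C:6]#[C:2]C#N>>C=C[C@@H:3]1[N:9](C)[O:5][C:2](C#N)=[C:6]1C#N`

`C/[N+:9]([O-:5])=[CH:3]/C#N.N#C[C:6]#[C:2]C#N>>C[N:9]1[O:5][C:2](C#N)=[C:6](C#N)[C@H:3]1C#N`

Each of the two reactions drawn here, read from left to right, is a 1,3-dipolar cycloaddition of a nitrone to an alkyne.

The single change between the two structures is the group on C3: the vinyl member has a vinyl group there, and the cyano member has a cyano group. C3 is itself a reacting atom, so the varied group sits directly on an atom that gains a bond. In each member the nitrone has a carbon-nitrogen double bond between C3 and N9; N9 also bears a methyl group and O5, with a formal positive charge on N9 and a formal negative charge on O5. The partner in both reactions is the same alkyne, with C6 and C2 joined by a triple bond and a cyano group on each of these two carbons. Two bonds form in both reactions: C3-C6 and O5-C2. C3-N9 drops to a single bond, and C6-C2 drops to a double bond. Each product contains a ring of five atoms, N9, O5, C2, C6 and C3, with a cyano group on C2 and on C6. N9 keeps its methyl group, and C3 keeps one hydrogen and the varied group. The vinyl member's product retains the carbon-carbon double bond of its vinyl group.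

Either member's barrier starts from the separated molecules; the geometries come from the gas phase for both media; no lower barrier is named where the two lie within 1.0 kcal/mol; all barriers here are electronic energies from one level, B3LYP-D3(BJ)/def2-SVP.

The vinyl member's barrier stands at 3.0 kcal/mol and the cyano member's at 8.7 kcal/mol in the gas phase: the two lie 5.7 kcal/mol apart, and the vinyl member has the lower barrier.

For the vinyl member the barrier in a conductor-like polarizable continuum model of toluene is 2.6 kcal/mol, for the cyano member it is 8.7 kcal/mol; the vinyl member's is the lower by 6.1 kcal/mol.

The barriers move by -0.4 kcal/mol for the vinyl member and by 0.0 kcal/mol for the cyano member between the gas phase and the conductor-like model of toluene; with its sign, as the cyano member's barrier less the vinyl member's, the gap reads +5.7 kcal/mol and then +6.1 kcal/mol: a move of 0.4 kcal/mol.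

With 334 pairs of 339 reactions of this class counted, a barrier's move has a median size of 2.2 kcal/mol, a gap's move one of 0.2 kcal/mol, and eight of ten gaps move by no more than 0.5 kcal/mol; 224 of the pairs have a gap that is called in the gas phase: in the conductor-like model of toluene the order is kept in 210 of these, turned round in none and too close to call in 14; the count takes in this pair too.

As for a further pair of this class, the gap in the conductor-like model of toluene is usually found within 0.5 kcal/mol of the gap in the gas phase; a barrier by itself moves by 2.2 kcal/mol in the median, at least twice as far as a gap (0.2 kcal/mol); these numbers are on the change of medium alone, not on how true the continuum model is.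

This pair's gap moves by 0.4 kcal/mol, within the allowance of 0.5 kcal/mol; and the order stands: the lower barrier is the vinyl member's in the gas phase and in the conductor-like model of toluene.

How often such an estimate holds was counted on some computed cases of the class; for further cases it may hold less often.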